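Start with what you can read off the drawing, the groups on and next to the reacting atoms: `[H]/N=[CH:9]\[O:3]CO.[CH2:7]=[CH2:2]>>[H]/N=[CH:9]\[CH2:7][CH2:2][O:3]CO`. The class of this step gathers steps that start from two molecules, drawn from a public data set and recomputed at one level, in each of which, as here, a carbon-carbon bond forms, a carbon-oxygen bond forms, a carbon-oxygen bond breaks and a carbon-carbon double bond becomes a single bond. In the steps of one class the same bonds change and the same ones share an atom; the members have at most 10 non-hydrogen atoms.

What are the two molecules? One is an open chain: a nitrogen bearing a hydrogen, double-bonded to C9, then O3, then a methylene carbon that carries a hydroxyl group. The other is ethene, with C7 and C2 joined by a double bond, each of these carbons bearing two hydrogens. Both molecules are drawn neutral, and neither has a ring.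

What sits on C9? You find a hydrogen, the double bond to nitrogen and the single bond to O3, so this carbon carries two heteroatoms. And next to O3? That methylene carbon stands there, with the hydroxyl oxygen on its far side, so it too lies between two heteroatoms.

Which bonds change? C9-O3 breaks, and O3 takes up C2 in its place: C2-O3 forms. C7-C9 forms, which ties C9 to the other carbon of ethene. C2-C7 drops to a single bond. At the saddle point, C9, O3, C2 and C7 make up a ring of four atoms.

What is new in the product, `[H]/N=[CH:9]\[CH2:7][CH2:2][O:3]CO`? A two-carbon link now stands between C9 and O3: C9 bears C7, C2 bears O3, and C7 and C2 are both methylene groups.

The two barriers told here count from the separated molecules; in this class two molecules meet at the saddle point; all at B3LYP-D3(BJ)/def2-SVP, geometries and harmonic frequencies too, as ideal gases at 298.15 K and 1 atm each. From electronic to Gibbs free energy a barrier adds three changes: zero-point energy, thermal enthalpy, and entropy times minus the temperature. +9.9 kcal/mol: that is the correction of this step, whose barrier is 60.9 kcal/mol in electronic energy and 70.8 kcal/mol in free energy. +10.7 kcal/mol is the entropy term by itself: where two molecules moved and turned freely, one unit does so at the saddle point, and the rest has become vibration. 170 steps counted for the class: a median correction of +12.6 kcal/mol, four in five between +9.8 kcal/mol and +14.2 kcal/mol; this step's correction lies inside that range. For a further step of the class: its electronic barrier plus 12.6 kcal/mol, margin 2.8 kcal/mol: enough in at least four of five counted steps. Checked on this step itself: 73.5 kcal/mol from the rule, 70.8 kcal/mol from the calculation, a distance of 2.7 kcal/mol, inside the margin.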